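Question: in `[cH:3]1[cH:4][n:9][n:5][cH:7][n:1]1.C[C:6]([N+](=O)[O-])=[CH2:11]>>C[C@@:6]1([N+](=O)[O-])[C@@H:4]2[CH:3]=[N:1][C@@H:7]([N:5]=[N:9]2)[CH2:11]1`, where C4-C6 and C7-C11 must form and C6-C11 drops to a single bond, what are the two sides of the step, and how does the step stand in its class?

The step drawn here, read from left to right, is a Diels-Alder reaction of an azine with an alkene.

On the left, `[cH:3]1[cH:4][n:9][n:5][cH:7][n:1]1` is a six-membered ring of three carbons and three nitrogens, read round as C3, C4, N9, N5, C7, N1, with one hydrogen on each carbon. C4 and C7 are separated in this ring by C3 and N1 on one path and by N9 and N5 on the other. Its partner `[CH2:11]=[C:6](C)[N+](=O)[O-]` is an alkene in which C6 carries a methyl group and a nitro group, and C11 is a methylene end. In the ring, C4-N9 drops to a single bond, N5-C7 drops to a single bond, C3-C4 drops to a single bond and C7-N1 drops to a single bond, while N9-N5 rises to a double bond and C3-N1 rises to a double bond. The product `C[C@:6]1([N+](=O)[O-])[CH2:11][C@H:7]2[N:1]=[CH:3][C@@H:4]1[N:9]=[N:5]2` is a bicycle with C4 and C7 as bridgeheads, joined by three bridges of two atoms each: C3 and N1, N9 and N5, C6 and C11.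

By reaction energy is meant the difference between the separate, relaxed molecules of the two sides; the comparison is of electronic energies in the gas phase; the geometries come from B3LYP-D3(BJ)/def2-SVP and stay the same at both levels. This step's reaction energy reads -5.3 kcal/mol at B3LYP/def2-SVP and -14.8 kcal/mol at B3LYP-D3(BJ)/def2-SVP; that is a shift of -9.5 kcal/mol. In this class, with 586 steps counted, the median shift is -10.4 kcal/mol and eight of ten fall between -12.3 kcal/mol and -8.6 kcal/mol; among those counted, this step lies inside that span. With a further step of this class in hand, take 10.4 kcal/mol off its reaction energy at B3LYP/def2-SVP to estimate the one at B3LYP-D3(BJ)/def2-SVP, usually to within 1.9 kcal/mol, as far as that span reaches from the median; that margin is on the change of level alone. This step by the rule: -5.3 kcal/mol less 10.4 kcal/mol comes to -15.7 kcal/mol; at B3LYP-D3(BJ)/def2-SVP the calculation gives -14.8 kcal/mol, 0.9 kcal/mol away, inside the margin.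

How often such an estimate holds was counted on some computed cases of the class; for further cases it may hold less often.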